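What sits at the reacting atoms in `C=[C:5](C)[O:1][C:4](=O)[NH2:8]`? C5 is an alkene carbon: it bears a methyl group, a double bond to a methylene end, and O1. O1 is the ester oxygen of a carbamate, bridging C5 and C4. C4 carries a doubly bonded oxygen, O1 and N8, and N8 is the nitrogen of an amino group with two hydrogens. On the product side stand `C=[C:5](C)[NH2:8]` and `O=[C:4]=[O:1]`.

This step is classed by the bonds that change in it: a carbon-nitrogen bond forms, a carbon-nitrogen bond breaks, a carbon-oxygen bond breaks and a carbon-oxygen single bond becomes a double bond; the other members are steps that start from one molecule, taken from two public data sets and computed anew, that share this pattern. The sorting looks at the changing bonds and at which of them share an atom, at nothing beyond in the molecule; the members hold up to 10 non-hydrogen atoms.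

Which bonds change, then? C5-N8 forms, C5-O1 breaks and C4-N8 breaks, while C4-O1 rises to a double bond. How many atoms take part? Four: C5, O1, C4 and N8, and at the saddle point they form a ring of four atoms. What is new in the products? C5 now bears the amino group where it bore O1, and that makes the larger product an enamine. C4 now bears its two oxygens alone, each by a double bond, and that is carbon dioxide.

Gas phase, electronic energies, barriers from the minimum at the reactant end of the path; the geometries come from B3LYP-D3(BJ)/def2-SVP. This step's barrier is 59.8 kcal/mol at B3LYP-D3(BJ)/def2-SVP and 60.0 kcal/mol at ωB97M-V/def2-TZVP: it moves by +0.2 kcal/mol. Eight of ten of the 128 steps of its class computed alike show a move between -1.4 kcal/mol and +4.9 kcal/mol, with a median of +1.0 kcal/mol: this step lies inside that span. The class's median move, +1.0 kcal/mol, is smaller than the allowance, so it is the allowance that counts; the barrier at ωB97M-V/def2-TZVP of a next step computed alike is estimated by its barrier at B3LYP-D3(BJ)/def2-SVP with the class's median added, give or take 3.9 kcal/mol: the sum lay that near in eight of ten or more of the steps counted. Taken as it is, this step's barrier at B3LYP-D3(BJ)/def2-SVP misses the one at ωB97M-V/def2-TZVP by 0.2 kcal/mol; the class's median added gives a sum of 60.8 kcal/mol, 0.8 kcal/mol away: within the allowance; here the barrier at B3LYP-D3(BJ)/def2-SVP taken as it is lies nearer than the sum. This step is itself among the 128 steps counted.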